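A: Look at what sits on the reacting atoms in `CCC(=O)/[C:5](=[C:1](\C)[CH-:8][N+:6]#[C:4]C)[CH3:10]>>CCC(=O)[C:5](/[C:1](C)=[CH:8]\[N:6]=[CH:4]\C)=[CH2:10]`. On the left, C4 carries a methyl group and is drawn triply bonded to N6, which bears the positive charge. C8, next to N6, bears the negative charge. C1 carries a methyl group and is double-bonded to C5. C5 carries the ketone group with its ethyl chain, and also the methyl carbon C10, which holds H10.

B: And on the right?

A: The former H10 now stands on C4, and C10 is a methylene end. So H10-C10 breaks and H10-C4 forms. C10-C5 rises to a double bond, C1-C8 rises to a double bond and C5-C1 drops to a single bond. N6-C4 is drawn double on this side.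

A: The step drawn here, read from left to right, is a [1,6] shift of hydrogen from a methyl group, cis to the dipole on the far carbon of the vinyl group, to the nitrile carbon of a C-vinyl nitrile ylide, giving a 2-azatriene.

B: Three things stay open. How high is the saddle point above the reactant? How far does that figure move with the kind of energy counted? How far with the level of theory?

A: Unless something else is named, an energy here is an electronic energy at ωB97M-V/def2-TZVP on geometries from B3LYP-D3(BJ)/def2-SVP in the gas phase and a barrier is counted from the minimum at the reactant end of the path. The calculation assigns this hydrogen shift a barrier of 11.1 kcal/mol at ωB97M-V/def2-TZVP//B3LYP-D3(BJ)/def2-SVP in the gas phase, in electronic energy, above the minimum at the reactant end of the path.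

B: Add the zero-point energy.

A: The step then shows a barrier of 9.1 kcal/mol at ωB97M-V/def2-TZVP//B3LYP-D3(BJ)/def2-SVP in the gas phase, in electronic energy with zero-point energy, above the minimum at the reactant end of the path.

B: And enthalpy?

A: The enthalpy of activation is the difference in enthalpy between the saddle point and the reactant minimum. For this step the calculation has a barrier of 8.3 kcal/mol at ωB97M-V/def2-TZVP//B3LYP-D3(BJ)/def2-SVP in the gas phase, in enthalpy, above the minimum at the reactant end of the path.

B: Free energy?

A: The harmonic treatment yields a barrier of 10.4 kcal/mol at ωB97M-V/def2-TZVP//B3LYP-D3(BJ)/def2-SVP in the gas phase, in free energy (harmonic, 1 atm), above the minimum at the reactant end of the path. Grimme's treatment of the low modes yields a barrier of 10.0 kcal/mol at ωB97M-V/def2-TZVP//B3LYP-D3(BJ)/def2-SVP in the gas phase, in free energy (low modes after Grimme, 1 atm), above the minimum at the reactant end of the path.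

B: And the standard state?

A: The harmonic treatment stands at a barrier of 10.4 kcal/mol at ωB97M-V/def2-TZVP//B3LYP-D3(BJ)/def2-SVP in the gas phase, in free energy (harmonic, 1 M), above the minimum at the reactant end of the path. Grimme's treatment stands at a barrier of 10.0 kcal/mol at ωB97M-V/def2-TZVP//B3LYP-D3(BJ)/def2-SVP in the gas phase, in free energy (low modes after Grimme, 1 M), above the minimum at the reactant end of the path.

B: Now keep the geometries and vary the level.

A: On the geometries optimised at B3LYP-D3(BJ)/def2-SVP, the saddle point's and those of the minima on both sides, the barrier in electronic energy above the minimum at the reactant end of the path in the gas phase comes to 8.7 kcal/mol at B3LYP-D3(BJ)/def2-SVP, 7.7 kcal/mol at PBE0-D3(BJ)/def2-TZVP, 9.3 kcal/mol at ωB97X-D/def2-SVP, 10.4 kcal/mol at ωB97X-D/def2-TZVP and 11.1 kcal/mol at ωB97M-V/def2-TZVP.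

B: Counted against the geometry's own level?

A: Going from B3LYP-D3(BJ)/def2-SVP to PBE0-D3(BJ)/def2-TZVP//B3LYP-D3(BJ)/def2-SVP, in electronic energy in the gas phase, moves the barrier, counted from the minimum at the reactant end of the path, by 1.0 kcal/mol: the two values count as about the same.

B: The next one?

A: Going from B3LYP-D3(BJ)/def2-SVP to ωB97X-D/def2-SVP//B3LYP-D3(BJ)/def2-SVP, in electronic energy in the gas phase, moves the barrier, counted from the minimum at the reactant end of the path, by 0.6 kcal/mol: the two values count as about the same.

B: And the third?

A: Going from B3LYP-D3(BJ)/def2-SVP to ωB97X-D/def2-TZVP//B3LYP-D3(BJ)/def2-SVP, in electronic energy in the gas phase, raises the barrier, counted from the minimum at the reactant end of the path, by 1.7 kcal/mol.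

B: Where does the step lead?

A: The step has a -23.4 kcal/mol reaction energy at B3LYP-D3(BJ)/def2-SVP in the gas phase, in electronic energy, between the minima at the two ends of the path. It has a -31.0 kcal/mol reaction energy at ωB97M-V/def2-TZVP//B3LYP-D3(BJ)/def2-SVP in the gas phase, in electronic energy, between the minima at the two ends of the path.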